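`C[C:4](C)=[C:9]=O.CC(C)OC[C:7]#[CH:6]`

C4 of the ketene carries two methyl groups and is double-bonded to C9, which bears the carbonyl oxygen. The alkyne ends in C6, which bears a hydrogen; its neighbour C7 carries a methylene group linked through oxygen to an isopropyl group. The reaction as drawn is `C[C:4](C)=[C:9]=O.CC(C)OC[C:7]#[CH:6]>>CC(C)OC[C:7]1=[CH:6][C:9](=O)[C:4]1(C)C`. As drawn, from left to right, this step is a [2+2] cycloaddition of a ketene with an alkyne to a cyclobutenone. The new bonds are C4-C7 and C9-C6, C4-C9 drops to a single bond, and C6-C7 drops from a triple to a double bond.

From these structures one would expect the ketene carbon C9 to act as the electrophile and the alkyne as the nucleophile. The forecaster reasoned that the terminal carbon C6 should attack C9 first. That attack should place developing positive character on the more substituted carbon C7. The forecaster expected C4-C7 to close only afterwards between the gem-dimethyl carbon and the substituted alkyne carbon. The forecaster concluded that the path would run in two stages through one barrier because the first bond would be largely made before the second began. The forecaster judged that the transition state would sit at the midpoint because the ring would still be distant from its final geometry. The forecaster thought that an unactivated alkyne would be a poor partner for a ketene, and that the barrier should reflect it.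

Now to the calculation. Here energies are given in electronic energy at B3LYP-D3(BJ)/def2-SVP in the gas phase, unless something else is named, and a barrier is counted from the complex of the two partners. Likewise, by bond order is meant the Wiberg bond order in the IAO basis, by charge the IAO charge.

Where does the transition state lie? The transition state lies at 23% of the stretch of the path in which the bonds change. The blind forecast that the transition state would be central does not hold: judged by how far the bond changes have come at the transition state, 34% on average (under 40% early, over 60% late), the transition state is early; the per cent of the stretch says where it lies on the way, which is another measure. The bonds to look at here are C4-C7 and C9-C6. 25% into the stretch of the path in which the bonds change, the electronic energy at B3LYP-D3(BJ)/def2-SVP in the gas phase stands at 25.0 kcal/mol above the complex of the two partners; C4-C7 is 2.80 Å long (bond order 0.17), C9-C6 is 1.69 Å long (0.62).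

Which of the two new bonds moves first? The blind forecast that C9-C6 would change before C4-C7 along the path holds: along the path C9-C6 changes before C4-C7. C9-C6 is half changed at 22% of the stretch of the path in which the bonds change, and C4-C7 is half changed at 62% of that stretch. As for the shape of the path, the blind forecast that the path would run in two stages does not hold: along the path the bonds change in one stage.

The climb to the transition state comes out as a barrier of 30.4 kcal/mol in electronic energy above the complex of the two partners at ωB97M-V/def2-TZVP//B3LYP-D3(BJ)/def2-SVP in the gas phase. Beside it stands a barrier of 25.0 kcal/mol in electronic energy above the complex of the two partners at B3LYP-D3(BJ)/def2-SVP in the gas phase. The blind forecast of 27.0 kcal/mol for the barrier in electronic energy above the complex of the two partners at B3LYP-D3(BJ)/def2-SVP in the gas phase lies 2.0 kcal/mol over the calculated value and counts as a hit.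

The next point again concerns C4-C7 and C9-C6. 99% into the stretch of the path in which the bonds change, the electronic energy at B3LYP-D3(BJ)/def2-SVP in the gas phase stands at 11.6 kcal/mol below the complex of the two partners; C4-C7 is 1.68 Å long (bond order 0.87), C9-C6 is 1.48 Å long (1.01). At 99% of that stretch the path is not yet at its end: the energy there lies 29.7 kcal/mol above the minimum at the product end of the path. The step carries a -41.3 kcal/mol reaction energy in electronic energy between the minima at the two ends of the path at B3LYP-D3(BJ)/def2-SVP in the gas phase.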